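Two rival paths leave one starting structure, and they part over where the silyl group goes. The starting molecule is a five-membered carbon ring with two double bonds and one saturated ring carbon. Path 1 is written from `Br[C:5]1=[CH:4][CH:8]=[CH:6][C@@H:2]1[SiH3:7]` and path 2 from its mirror image, `Br[C:5]1=[CH:4][CH:8]=[CH:6][C@H:2]1[SiH3:7]`, though either enantiomer can take either path; the atom labels are common to both. The saturated carbon, C2, carries the silyl group and a hydrogen. Its ring neighbours are C5, which bears the bromine, and C6, which bears a hydrogen. Drawn double are C4-C5 and C6-C8, and C4-C8 is drawn single. On both paths the Si7-C2 bond breaks, in one reaction step. The paths differ in the carbon that receives the silyl group.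

Path 1 is the reaction `Br[C:5]1=[CH:4][CH:8]=[CH:6][C@@H:2]1[SiH3:7]>>Br[C:5]1=[CH:2][C@@H:6]([SiH3:7])[CH:8]=[CH:4]1`. Here the Si7-C6 bond forms, and C6 becomes the saturated ring carbon. C2-C5 rises to a double bond and C8-C4 rises to a double bond, while C6-C8 drops to a single bond and C4-C5 drops to a single bond. The bromine stays on a carbon of a ring double bond. Path 2 is the reaction `Br[C:5]1=[CH:4][CH:8]=[CH:6][C@H:2]1[SiH3:7]>>Br[C@@:5]1([SiH3:7])[CH:2]=[CH:6][CH:8]=[CH:4]1`. Here the Si7-C5 bond forms, and C5 ends up carrying both the silyl group and the bromine. C2-C6 rises to a double bond and C4-C8 rises to a double bond, while C5-C4 drops to a single bond and C8-C6 drops to a single bond.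

Three questions are open. How far has the silyl group moved at each saddle point? How high is each barrier, counted from the common reactant? And what differs between the two saddle points?

By bond order is meant the Wiberg bond order in the IAO basis, by charge the IAO charge, at B3LYP-D3(BJ)/def2-SVP. On the first question, path 1 brings Si7 from C2 toward C6, and the optimised structure answers with its two distances: Si7-C6 at the transition state of path 1, 2.16 Å, and Si7-C2, 2.15 Å, are about the same. Path 2 brings Si7 from C2 toward C5, and there Si7-C5 at the transition state of path 2, 2.17 Å, and Si7-C2, 2.18 Å, are about the same. In terms of position along the path, the transition state is central in both paths.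

Now the heights of the two saddle points, and the level is ωB97M-V/def2-TZVP//B3LYP-D3(BJ)/def2-SVP in the gas phase and the energies are given in electronic energy, unless something else is named; a barrier is counted from the reactant at its lowest located minimum. Going from path 1 to path 2 raises the barrier in electronic energy above the reactant at its lowest located minimum at ωB97M-V/def2-TZVP//B3LYP-D3(BJ)/def2-SVP in the gas phase by 2.6 kcal/mol, from 13.2 kcal/mol to 15.8 kcal/mol. On these barriers, path 1 is favoured over path 2, of the paths computed.

What, then, differs between the two saddle points? Much of the migrating unit is shared, and the two paths are about the same in the Si7-C2 distance, the charge on Si7 and the charge on C2, all at the transition state. The contrast lies at the receiving carbon, where the drawn structures already part: C6 bears a hydrogen, and C5 bears the bromine. The calculation finds C6 with a charge of -0.24 e at the transition state of path 1, beside C5 with a charge of -0.17 e at the transition state of path 2.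

The two products differ as well, in where the bromine and the silyl group end up on the ring. For these two products, the reaction energy in electronic energy between the separate, relaxed molecules of the two sides at ωB97M-V/def2-TZVP//B3LYP-D3(BJ)/def2-SVP in the gas phase on path 1, 0.0 kcal/mol, is lower than that on path 2, 2.5 kcal/mol. A final comparison turns to the method of the optimised geometries, where the barrier in electronic energy above the reactant at its lowest located minimum at B3LYP-D3(BJ)/def2-SVP in the gas phase on path 1, 15.0 kcal/mol, is lower than that on path 2, 17.6 kcal/mol.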